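Groups first, as they sit in the drawing of the reaction: `CC/[N:3]=[C:4](\COC)[N:2](C)[C:5](C)=O>>CC[N:3](/[C:4](COC)=[N:2]/C)[C:5](C)=O`. The step drawn here, read from left to right, is a 1,3-shift of an acyl group between the two nitrogens of an amidine.

In the starting molecule, N2 carries three groups: a methyl group, the acetyl group through its carbonyl carbon C5, and the central carbon C4. N3 carries an ethyl group and is joined to C4 by a double bond. C4 sits between the two nitrogens and bears a methoxymethyl group on its third side, attached through the methylene carbon, with the ether oxygen one carbon away from C4. C5 bears a methyl group and a carbonyl oxygen, and it keeps both on the two sides of the arrow.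

Counting along the chain from C5, the path to N3 runs through N2 and C4, which puts two atoms between the carbonyl carbon and the nitrogen that receives it. Neither nitrogen bears a hydrogen, and C4 bears none either. No hydrogen changes place in this step, and both sides hold the same atoms, which makes them isomers of each other.

Four bonds change. C5-N2 breaks and C5-N3 forms. C4-N3 drops to a single bond. N2-C4 rises to a double bond. In the product, N3 bears the ethyl group, the acetyl group and a single bond to C4, and N2 bears its methyl group and a double bond to C4. The carbonyl carbon C5 is bonded to a nitrogen on both sides of the arrow, to N2 on the left and to N3 on the right.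

Geometries from B3LYP-D3(BJ)/def2-SVP; on them electronic energies in the gas phase, barriers from the reactant at its lowest located minimum. The barrier of this step: 30.1 kcal/mol at B3LYP/def2-SVP; 30.8 kcal/mol at B3LYP-D3(BJ)/def2-SVP; the move, +0.7 kcal/mol. Among the 30 steps of its class computed alike the median move is +0.1 kcal/mol; between -0.8 kcal/mol and +0.7 kcal/mol lie eight of ten: this step lies at the upper edge of that span. A small median move, +0.1 kcal/mol: on a next step of this class computed alike allow for 0.9 kcal/mol around the barrier at B3LYP/def2-SVP with the median added: so near the sum came to the barrier at B3LYP-D3(BJ)/def2-SVP in eight of ten or more of these steps. For this step the sum is 30.2 kcal/mol and the barrier at B3LYP-D3(BJ)/def2-SVP 30.8 kcal/mol: 0.6 kcal/mol apart, within the allowance.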